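Which bonds change when this cyano-bearing nitrile oxide meets this fluorinated cyclohexenone, and how high is the barrier?

The groups at the reacting atoms can be read straight off the drawing: `N#C[C:6]#[N+:7][O-:5].O=C1CCC[CH:9]=[C:1]1F>>N#C[C:6]1=[N:7][O:5][C@H:9]2CCCC(=O)[C@@:1]12F`. As drawn, from left to right, this step is a 1,3-dipolar cycloaddition of a nitrile oxide to an alkene.

Take the left-hand molecule, `N#C[C:6]#[N+:7][O-:5]`, which is a short open chain. The cyano group sits on C6. C6 is triple-bonded to N7, and N7 is single-bonded to O5. N7 carries a formal positive charge and O5 a formal negative charge. The two end atoms of the reacting unit are therefore C6 and O5, with N7 between them.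

The right-hand molecule, `O=C1CCC[CH:9]=[C:1]1F`, is a six-membered carbon ring with a ketone group. C1 and C9 are joined by the ring's double bond. C1 bears the fluorine atom and is bonded directly to the ketone carbon. C9 bears one hydrogen atom and is bonded to a ring methylene group. Three methylene groups in a row link C9 round to the ketone carbon.

Two bonds form in this step. C6-C1 joins the carbon bearing the cyano group to the carbon bearing fluorine, and O5-C9 joins the oxygen to the carbon bearing hydrogen. In the same step C6-N7 drops to a double bond and C1-C9 drops to a single bond. At the saddle point the reacting atoms C6, N7, O5, C9 and C1 form a ring of five atoms.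

In `N#C[C:6]1=[N:7][O:5][C@H:9]2CCCC(=O)[C@@:1]12F` a new five-membered ring is fused to the six-membered carbon ring, the two sharing C1-C9, and no formal charges remain. C1 now bears fluorine, C6, C9 and the ketone carbon, while C9 bears O5 and its hydrogen.

In this class two molecules meet at the saddle point; level, geometries and harmonic frequencies: B3LYP-D3(BJ)/def2-SVP, gas phase; both barriers count from the separated molecules. Added here is the change in zero-point energy, the energy that a molecule's vibrations keep even at absolute zero. 11.4 kcal/mol in electronic energy, 11.2 kcal/mol with zero-point energy: a correction of -0.2 kcal/mol. In the 1,460 reactions counted for this class the median correction is +0.8 kcal/mol, four in five from +0.2 kcal/mol to +1.2 kcal/mol. What to try on a further reaction of the class: add 0.8 kcal/mol, allow a margin of 0.6 kcal/mol; at least four cases in five stayed inside that. Here: 12.2 kcal/mol by the sum, 11.2 kcal/mol by the calculation: 1.0 kcal/mol apart, outside the margin.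

How often such an estimate holds was counted on some computed cases of the class; for further cases it may hold less often.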